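`C[S@:9](=O)c1cccc(OC(F)(F)F)c1.FC(F)(F)[C:6](=[O:2])[O:1][OH:7]`

Sulfur S9 carries a methyl group, one oxygen and a benzene ring, and that ring has a trifluoromethoxy group meta to the sulfur. Its partner has C6 bearing a trifluoromethyl group, the doubly bonded O2 and the singly bonded O1; O1 is joined to O7, and O7 carries H7. The reaction as drawn is `C[S@:9](=O)c1cccc(OC(F)(F)F)c1.FC(F)(F)[C:6](=[O:2])[O:1][OH:7]>>C[S:9](=O)(c1cccc(OC(F)(F)F)c1)=[O:7].FC(F)(F)[C:6]([OH:2])=[O:1]`. As drawn, from left to right, this step is an oxidation of a sulfoxide to a sulfone by a peracid. The barrier is computed for the neutral sulfoxide and the neutral peracid in the gas phase, so it gives no rate, and this step alone does not show how a sulfoxide compares with its sulfide.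

Reading across the arrow, O7 leaves O1 and ends on S9, and H7 leaves O7 and ends on O2. S9-O7 forms and H7-O2 forms; O7-H7 breaks and O7-O1 breaks. In the drawing, C6-O2 drops to a single bond and O1-C6 rises to a double bond. S9 ends with two oxygen atoms, each drawn double. The methyl group, the ring and the trifluoromethyl group stand outside the list of changing bonds.

Here the level is B3LYP-D3(BJ)/def2-SVP in the gas phase, energies are told in electronic energy and a barrier is measured from the complex of the two partners, save where something else is named. The bond orders are of Wiberg's kind, in the IAO basis.

The atoms to look at are S9, O7, O1 and H7, with O2 beside them. In the calculation, 25% of the way along the stretch of the path in which the bonds change, the electronic energy at B3LYP-D3(BJ)/def2-SVP in the gas phase lies 9.3 kcal/mol above the complex of the two partners; S9-O7 measures 2.22 Å (bond order 0.26), H7-O2 measures 1.81 Å (0.09), O7-H7 measures 0.99 Å (0.76), O7-O1 measures 1.72 Å (0.60).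

Where does the transition state for the change at S9 and O7 lie? The transition state comes at 28% of the stretch of the path in which the bonds change. For the step at S9 and O7 the calculation gives a 9.4 kcal/mol barrier at B3LYP-D3(BJ)/def2-SVP in the gas phase, in electronic energy, above the complex of the two partners. The same change at S9 and O7 carries a 17.3 kcal/mol barrier at ωB97M-V/def2-TZVP//B3LYP-D3(BJ)/def2-SVP in the gas phase, in electronic energy, above the complex of the two partners.

How far have S9-O7, O7-O1, O7-H7 and H7-O2 come at the transition state? Judged by how far the bond changes have come at the transition state, 19% on average (under 40% early, over 60% late), the transition state is early; the per cent of the stretch says where it lies on the way, which is another measure. Which of S9-O7 and O7-O1 has come further there? O7-O1 is further along than S9-O7 at the transition state. And how does O7-H7 stand against O7-O1 at that point? At the transition state, O7-H7 is less advanced than O7-O1.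

Do S9-O7, O7-O1, O7-H7 and H7-O2 change together or one after the other? Along the path O7-O1 changes before S9-O7, and along the path O7-H7 lags behind S9-O7. Along the path H7-O2 lags behind S9-O7. The path runs in one stage.

At which point of the stretch does each of these four bonds reach the middle of its change? O7-O1 reaches half of its change at 34% of the stretch of the path in which the bonds change; S9-O7 reaches half of its change at 54% of that stretch; O7-H7 reaches half of its change at 91% of that stretch. H7-O2 reaches half of its change at 91% of that stretch.

Now the atoms to look at are H7, O7 and O2, with S9 and O1 beside them. 99% of the way along the stretch of the path in which the bonds change, the electronic energy at B3LYP-D3(BJ)/def2-SVP in the gas phase lies 37.2 kcal/mol below the complex of the two partners; S9-O7 measures 1.56 Å (bond order 1.02), H7-O2 measures 1.16 Å (0.61), O7-H7 measures 1.53 Å (0.22), O7-O1 measures 2.42 Å (0.01). At 99% of that stretch the path is not yet at its end: the energy there lies 29.9 kcal/mol above the minimum at the product end of the path. The step carries a reaction energy of -67.1 kcal/mol at B3LYP-D3(BJ)/def2-SVP in the gas phase, in electronic energy, between the minima at the two ends of the path. The def2-SVP basis is too small for the bonds of oxidised sulfur. B3LYP-D3(BJ)/def2-SVP puts this step's reaction energy too high: on the same geometries ωB97M-V/def2-TZVP gives -81.5 kcal/mol.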